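`CC(C)C[C@@H:7]([CH:4]=[CH2:1])[N+:5](C)(C)[O-:9]`

C1-O9 forms and C7-N5 breaks in the reaction `CC(C)C[C@@H:7]([CH:4]=[CH2:1])[N+:5](C)(C)[O-:9]>>CC(C)C/[CH:7]=[CH:4]\[CH2:1][O:9][N:5](C)C`. Those are the two bonds that have to be made and broken, and each of them stands on one side of the arrow alone.

What does the starting structure contain? In `[CH2:1]=[CH:4][C@H:7](CC(C)C)[N+:5](C)(C)[O-:9]`, N5 carries two methyl groups, O9 and C7, and bears a formal positive charge. O9 is bonded to N5 alone and bears the formal negative charge. C7 is a stereocentre with a hydrogen, an isobutyl group, N5 and C4 on it. C4 is a vinyl carbon, doubly bonded to C1, and C1 is the methylene end of that vinyl group.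

Which carbon receives the oxygen? Read along the connections: O9 is bonded to N5, N5 to C7, C7 to C4 and C4 to C1. That is an open chain of five atoms with O9 at one end and C1 at the other. The new bond joins those two ends, while C7-N5 breaks.

What happens to the carbon-carbon double bond? C1 gains O9 as a new partner, so C1-C4 drops to a single bond. C7 gives up N5, so C4-C7 rises to a double bond.

What stands on the other side of the arrow? In `CC(C)C/[CH:7]=[CH:4]\[CH2:1][O:9][N:5](C)C`, C1 is a methylene bonded to O9 and C4, and O9 links it to N5, which keeps its two methyl groups. Neither N5 nor O9 bears a formal charge there, so the charge pair of the starting structure is gone. C7 now carries a hydrogen and the isobutyl group and is no stereocentre. The double bond is drawn with the isobutyl group and C1 on the same side.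

How high is the climb to the saddle point of this step?

No structure was relaxed in a solvent: each number there rests on single points at the gas-phase geometries and is set against the gas phase; energies are electronic, at B3LYP-D3(BJ)/def2-SVP, the barrier counted from the minimum at the reactant end of the path; 0.5 kcal/mol or less counts as about the same. The calculation gives the step a barrier of 11.2 kcal/mol in the gas phase.

For acetonitrile, the conductor-like model raises the barrier by 4.1 kcal/mol; SMD raises it by 2.7 kcal/mol. For toluene, the conductor-like model raises the barrier by 2.1 kcal/mol; SMD raises it by 0.7 kcal/mol. Acetonitrile leaves the barrier 2.0 kcal/mol above where toluene leaves it, both in the conductor-like model.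

The charges are IAO charges. The labelled atoms are the carbons C1, C4 and C7 together with N5 and O9, and at them C1-O9 forms, C7-N5 breaks, C1-C4 drops to a single bond and C4-C7 rises to a double bond. Signs aside, the labelled atoms bear 0.32 e less charge at the transition state than at the reactant end of the path. Of every 100 steps computed alike whose labelled atoms bear over 0.10 e less charge, signs aside, at the transition state, acetonitrile in the conductor-like model lowers the barrier in 31, leaves it about the same in 36 and raises it in 33: this step is one of the 33 with the higher barrier; in SMD acetonitrile raises this step's barrier. With the geometries unchanged, a better level, ωB97M-V/def2-TZVP, gives this step a gas-phase barrier of 21.8 kcal/mol.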